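In `Fc1ccc(/[CH:2]=[CH:1]/[CH2:4][B:5]2OCCO2)cc1>>Fc1ccc([C@H:2]([CH:1]=[CH2:4])[B:5]2OCCO2)cc1`, B5-C2 forms, B5-C4 breaks, C4-C1 rises to a double bond and C1-C2 drops to a single bond. Read from the left-hand structure, the boron B5 stands on the methylene carbon C4, C4 is joined to C1, and C1 is doubly bonded to C2, which carries the para-fluorophenyl ring. Read from the right-hand structure, B5 stands on C2, which holds the aryl ring, one hydrogen and C1, while C1 and C4 make up a terminal double bond. So the boron group passes from one end of the three-carbon chain C4, C1, C2 to the other, and the double bond shifts the opposite way.

Nothing enters and nothing leaves: reactant and product are isomers, and every hydrogen stays on its carbon. The boron keeps its two ring oxygens, and the five-membered ring of boron, two oxygens and two methylene carbons stands unchanged on both sides of the arrow. The aryl ring with its fluorine also stays as drawn, attached to C2 on both sides.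

What changes is the setting of that ring. In the reactant the double bond is attached directly to the aryl ring and is drawn trans, with the ring and C4 on opposite sides; in the product C2 stands between the ring and the double bond. C2 itself starts as a doubly bonded carbon with three neighbours and ends with four different substituents, and the product is drawn as a single enantiomer. The question is how high the saddle between these two structures lies.

No structure was relaxed in a solvent: each number there rests on single points at the gas-phase geometries and is set against the gas phase; energies are electronic, at B3LYP-D3(BJ)/def2-SVP, the barrier counted from the minimum at the reactant end of the path; 0.5 kcal/mol or less counts as about the same. The calculation gives the passage of boron from C4 to C2 a barrier of 42.1 kcal/mol in the gas phase. With the conductor-like model, acetonitrile raises the barrier by 0.2 kcal/mol; toluene raises it by 0.1 kcal/mol: both count as about the same as in the gas phase. With SMD, acetonitrile raises the barrier by 0.7 kcal/mol; toluene raises it by 0.6 kcal/mol. For each solvent the two continuum models, the conductor-like one and SMD, give barriers within 0.5 kcal/mol of each other. By charge is meant the IAO charge. The labelled atoms are, as drawn, the boron B5, the methylene carbon C4, its neighbour C1 and the ring-bearing carbon C2; at them B5-C2 forms, B5-C4 breaks, C4-C1 rises to a double bond and C1-C2 drops to a single bond. Signs aside, the labelled atoms bear about as much charge at the transition state as at the reactant end of the path. In every 100 steps computed alike whose labelled atoms bear about as much charge, signs aside, at the transition state, acetonitrile in the conductor-like model lowers the barrier in 46, raises it in 18 and leaves it about the same in 36: this step belongs to the 36 with about the same barrier; in SMD acetonitrile raises this step's barrier.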